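`C/[N:3]=[N:4]/O.O[CH:9]=[O:2]`

Both reactions share one partner and one set of bond changes. Formic acid, `[O:2]=[CH:9]O`, meets a diazene that carries a hydroxyl group on N4, and the carbonyl unit C9-O2 adds across the nitrogen-nitrogen double bond N4-N3. Two bonds form: N3-C9 is a new bond, and N4-O2 is a new bond as well. In the drawn structures C9-O2 drops to a single bond, and N4-N3 drops to a single bond too. The product is a saturated ring of four atoms, made up of two nitrogens, one oxygen and one carbon. In labelled form the methyl case reads `C/[N:3]=[N:4]/O.O[CH:9]=[O:2]>>C[N:3]1[N:4](O)[O:2][CH:9]1O`.

What is changed is the group on N3. In the methyl member the diazene is `C/[N:3]=[N:4]/O` and the product is `C[N:3]1[CH:9](O)[O:2][N:4]1O`; in the amino member the diazene is `N/[N:3]=[N:4]/O` and the product is `N[N:3]1[CH:9](O)[O:2][N:4]1O`. The varied group thus sits directly on an atom that gains a bond, the nitrogen that binds to C9, and next to N4, which binds to O2. How high is the barrier to closing such a ring in each case? What does the exchange of a carbon substituent for a nitrogen substituent do to it? Which of the two new bonds has come further at the saddle point, and where does the step end?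

For the energies, the level is ωB97M-V/def2-TZVP//B3LYP-D3(BJ)/def2-SVP in the gas phase and the energies are given in electronic energy, unless something else is named; a barrier is counted from the complex of the two partners. According to the calculation, from the methyl member to the amino member the barrier in electronic energy above the complex of the two partners at ωB97M-V/def2-TZVP//B3LYP-D3(BJ)/def2-SVP in the gas phase goes up by 4.6 kcal/mol, from 84.8 kcal/mol to 89.4 kcal/mol.

The transition states come next, each with its reacting atoms in a ring of four atoms. For what is said of bonds, bond orders are Wiberg bond orders in the IAO basis, at B3LYP-D3(BJ)/def2-SVP. The bond that ends on the substituted atom is N3-C9, and the question is how it stands against N4-O2. In the optimised structures, at the transition state of the methyl member, N4-O2 is less advanced than N3-C9, and N3-C9 is further along than N4-O2 at the transition state of the amino member. As for the place of the saddle point along the path, the transition state is central in both members. Set side by side in their geometry and bonding, the two members are about the same in the N3-C9 distance, the N4-O2 distance, the mean share of their change in bond order that the two forming bonds have made and the synchronicity, all at the transition state.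

The end of the step is the next point of comparison. Here the reaction energy in electronic energy between the minima at the two ends of the path at ωB97M-V/def2-TZVP//B3LYP-D3(BJ)/def2-SVP in the gas phase for the methyl member, 52.9 kcal/mol, is lower than that for the amino member, 56.2 kcal/mol.

There remains the level at which the geometries themselves were optimised. There the methyl member has a barrier of 84.7 kcal/mol in electronic energy above the complex of the two partners at B3LYP-D3(BJ)/def2-SVP in the gas phase for the methyl member. The amino member has a barrier of 90.9 kcal/mol in electronic energy above the complex of the two partners at B3LYP-D3(BJ)/def2-SVP in the gas phase for the amino member.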